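`C[N:8]([NH:2]O)[CH:1](C)[CH:7]=O`

A formyl group, with C7 as its carbon, sits on C1 in the step `C[N:8]([NH:2]O)[CH:1](C)[CH:7]=O>>C/[N:8]=[CH:1]\C.O=[CH:7][NH:2]O`, and C1 also carries a methyl group and a hydrogen. The remaining bond of C1 runs to N8, a nitrogen with three single bonds: to C1, to a methyl group and to N2. N2 in turn carries a hydrogen and a hydroxyl group, so the reactant is a hydrazine with a hydroxyl group on one nitrogen and an aldehyde carbon attached through C1 to the other. No atom of the molecule bears a formal charge as drawn. The step turns this one molecule into two. The steps of its class are taken from two public data sets and computed anew: those in which the same pattern of bonds between the same elements forms, breaks and changes in order. All the bonds that change lie among the atoms C1, C7, N2 and N8. The C1-C7 bond breaks, which detaches the formyl group from C1. The N8-N2 bond breaks as well, which separates the two nitrogens. The N2-C7 bond forms, so the formyl group comes to stand on N2, and C1-N8 rises to a double bond. At the saddle point the reacting atoms C1, C7, N2 and N8 form a ring of four atoms. The methyl groups, the hydroxyl group and the hydrogens stay on the atoms that bear them in the reactant, and the aldehyde oxygen stays on C7. One product is an imine, with the new double bond between C1 and N8; the other is a formamide whose nitrogen N2 bears the hydroxyl group. Counted from the minimum at the reactant end of the path: electronic energies, gas phase, geometries from B3LYP-D3(BJ)/def2-SVP throughout. At M06-2X/def2-TZVP this step's barrier is 63.9 kcal/mol, at ωB97M-V/def2-TZVP 62.6 kcal/mol: a move by -1.3 kcal/mol. In its class, 48 steps computed alike, the same change comes to -1.0 kcal/mol in the median and to between -1.9 kcal/mol and 0.0 kcal/mol in eight of ten: this step lies inside that span. In eight of ten or more of these steps the class's median, added to the barrier at M06-2X/def2-TZVP, gave the barrier at ωB97M-V/def2-TZVP to within 1.0 kcal/mol: on a next step of the class computed alike allow for that much. For this step the sum is 62.9 kcal/mol and the barrier at ωB97M-V/def2-TZVP 62.6 kcal/mol: 0.3 kcal/mol apart, within the allowance; without the median added the miss is 1.3 kcal/mol; this step is itself among the 48 steps counted.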